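In `C[C:6]1=[CH:9]C[O:1][C:5]1=O>>C[C:6](=[C:5]=O)[C@@H:9]1C[O:1]1` the bond to be made is C9-O1 and the bond to be broken is C5-O1. In this step, as in every member of its class, a carbon-oxygen bond forms, a carbon-oxygen bond breaks, a carbon-carbon single bond becomes a double bond and a carbon-carbon double bond becomes a single bond; the members are steps that start from one molecule, all from two public data sets and recomputed here. For the class it counts which bonds change and which of them share an atom, nothing else in the molecule; no member has more than 10 non-hydrogen atoms. The reactant is a butenolide, a five-membered cyclic ester. Its ring runs from the ester oxygen O1 to the carbonyl carbon C5, on to C6 and C9, and through an unlabelled methylene carbon back to O1. C5 bears the carbonyl oxygen, C6 bears a methyl group and C9 bears one hydrogen, with the ring's carbon-carbon double bond between C6 and C9. The reacting atoms are O1, C5, C6 and C9, and at the saddle point they form a ring of four atoms. In the same step, C6-C9 drops to a single bond and C5-C6 rises to a double bond. The product is an epoxide carrying a ketene. Its new three-membered ring consists of O1, C9 and the methylene carbon, and C9 is now a stereocentre, drawn with one defined configuration. C5 now has double bonds to C6 and to its oxygen, which makes up the ketene unit. The geometries come from B3LYP-D3(BJ)/def2-SVP; the barriers, electronic energies in the gas phase, count from the minimum at the reactant end of the path. From M06-2X/def2-TZVP to ωB97M-V/def2-TZVP this step's barrier goes from 85.8 kcal/mol to 82.5 kcal/mol: by -3.3 kcal/mol. In its class, 302 steps computed alike, the same change comes to -3.6 kcal/mol in the median and to between -4.7 kcal/mol and -2.9 kcal/mol in eight of ten: this step lies inside that span. What carries over to a next step computed alike is the barrier at M06-2X/def2-TZVP plus the class's median, with an allowance of 1.1 kcal/mol, as an estimate of the barrier at ωB97M-V/def2-TZVP: the sum lay that near in eight of ten or more of the steps counted. For this step the sum of 85.8 kcal/mol and the median is 82.2 kcal/mol; the barrier at ωB97M-V/def2-TZVP is 82.5 kcal/mol, 0.3 kcal/mol away, within the allowance; without the median the distance is 3.3 kcal/mol. The 302 steps counted include this step.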